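`O=[N+]([O-])[C@H]1[C@H](C(F)(F)F)[C@@H:1]2[CH:7]=[CH:5][C@H:2]1[N:4]=[N:8]2`

A nitro group and a trifluoromethyl group sit on two adjacent ring carbons of the bridged reactant: the nitro-bearing carbon is bonded to the reacting carbon C2, and the trifluoromethyl-bearing carbon to the reacting carbon C1. The step as drawn is `O=[N+]([O-])[C@H]1[C@H](C(F)(F)F)[C@@H:1]2[CH:7]=[CH:5][C@H:2]1[N:4]=[N:8]2>>O=[N+]([O-])[C@H]1[C@H](C(F)(F)F)[CH:1]=[CH:7][CH:5]=[CH:2]1.[N:4]#[N:8]`. As drawn, from left to right, this step is a retro-Diels-Alder loss of dinitrogen from the bridged adduct of an azine and an alkene or allene. The left side is one molecule, a bicycle with C1 and C2 as its bridgeheads, each of which carries one hydrogen. Three bridges join these two carbons: N4 and N8, linked by a double bond and bearing no substituent; C7 and C5, also linked by a double bond; and the pair of substituted carbons. The nitro group holds the only formal charges in the drawing, plus on its nitrogen and minus on one oxygen. The right side is two molecules, the cyclohexadiene `O=[N+]([O-])[C@@H]1[CH:2]=[CH:5][CH:7]=[CH:1][C@H]1C(F)(F)F` and dinitrogen `[N:4]#[N:8]`. Two bonds break, C2-N4 and N8-C1, and with them the bridge of N4 and N8 is gone from the carbon frame. No new bond joins atoms that were unbonded on the left. N4-N8 rises to a triple bond. C1-C7 rises to a double bond, C2-C5 rises to a double bond, and C7-C5 drops to a single bond. C1 and C2 are stereocentres on the left and double-bonded ring carbons of the diene on the right. Each reaction energy is the difference between the separate, relaxed molecules of the two sides: what the product side has, less what the reactant side has; geometries, harmonic frequencies and energies are all computed at B3LYP-D3(BJ)/def2-SVP in the gas phase; the class is one in which one molecule becomes two; each species counts as an ideal gas at 1 atm, 298.15 K. This step has an electronic reaction energy of -37.3 kcal/mol; in free energy it stands at -52.3 kcal/mol: a correction of -15.0 kcal/mol. -12.8 kcal/mol is the entropy term by itself: splitting one molecule into two trades vibration for translation and rotation; zero-point energy and thermal enthalpy make up the other -2.2 kcal/mol of the correction. Over all 8,144 computed steps in which one molecule becomes two, whatever their class, none larger than 24 non-hydrogen atoms, the corrections have their median at -15.1 kcal/mol; -17.1 kcal/mol to -13.3 kcal/mol holds four in five; for a step whose class is not counted, that gives: electronic reaction energy less 15.1 kcal/mol, margin 2.0 kcal/mol. The margin is too narrow for some kinds of splitting, though, which take off about 18 kcal/mol. -15.3 kcal/mol is the median correction of 538 counted steps of this one class; four in five of them lie from -15.8 kcal/mol to -14.9 kcal/mol; this step's own correction lies inside that range. To estimate the reaction energy in free energy of a further step of this class, take 15.3 kcal/mol off its electronic reaction energy and allow 0.5 kcal/mol, as far as that range reaches from the median; both margins are on the correction between the two kinds of energy, neither on the level's own error. The coarser rule, worked on this step, gives -52.4 kcal/mol where the calculation has -52.3 kcal/mol: 0.1 kcal/mol apart, inside the coarser rule's margin of 2.0 kcal/mol. The class's rule yields -37.3 kcal/mol less 15.3 kcal/mol, that is -52.6 kcal/mol, and leaves 0.3 kcal/mol to the computed -52.3 kcal/mol: inside the class's margin of 0.5 kcal/mol; on this step the rule by the count of molecules is the closer of the two.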